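`C[C:2]1(C)[O:9][CH:3]=[C:8]1c1ccc([N+](=O)[O-])cc1>>C[C:2](C)=[C:8](c1ccc([N+](=O)[O-])cc1)[CH:3]=[O:9]`

`C[C:2]1(C)[O:9][CH:3]=[C:8]1C(=O)C(F)(F)F>>C[C:2](C)=[C:8](C(=O)C(F)(F)F)[CH:3]=[O:9]`

As drawn, from left to right, either reaction is a four-electron ring opening of a 2H-oxete.

In both reactions the reactant holds a four-membered ring of three carbons and one oxygen. The ring runs through C2, O9, C3 and C8: C2 carries two methyl groups and is bonded to O9 and C8, O9 is also bonded to C3, C3 carries one hydrogen, and a double bond joins C3 to C8. The same bond changes are drawn for the 4-nitrophenyl member and the trifluoroacetyl member. O9-C2 breaks, and this opens the ring. No bond forms between atoms that were unbonded in the reactant. C3-C8 drops to a single bond. C8-C2 rises to a double bond, and O9-C3 rises to a double bond. The one group that differs sits on C8, an atom directly bonded to C2, the carbon at which O9-C2 breaks. In the 4-nitrophenyl member, C8 carries a benzene ring with a nitro group para to the bond to C8. In the trifluoroacetyl member, C8 carries a carbonyl carbon that bears a trifluoromethyl group. Each product is an open-chain aldehyde with C3 and O9 as its formyl group, and C2 ends as an alkene carbon with its two methyl groups. The product of the trifluoroacetyl member also holds a ketone carbonyl on C8, and that of the 4-nitrophenyl member holds its aryl group there.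

The kind of energy and the level stay the same throughout: electronic energy, at B3LYP-D3(BJ)/def2-SVP; for either member a barrier is the height above the reactant at its lowest located minimum; no lower barrier is named where the two lie within 1.0 kcal/mol; one set of geometries, from the gas phase, serves both media.

The 4-nitrophenyl member comes to a barrier of 23.6 kcal/mol in the gas phase, the trifluoroacetyl member to one of 18.9 kcal/mol: the two lie 4.7 kcal/mol apart, and the trifluoroacetyl member has the lower barrier.

For the 4-nitrophenyl member the barrier in a conductor-like polarizable continuum model of toluene is 22.2 kcal/mol, for the trifluoroacetyl member it is 17.6 kcal/mol; the gap is 4.6 kcal/mol, and the lower barrier is the trifluoroacetyl member's.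

Between the gas phase and the conductor-like model of toluene the two barriers move by -1.4 kcal/mol (the 4-nitrophenyl member) and -1.3 kcal/mol (the trifluoroacetyl member): the gap (the trifluoroacetyl member's barrier less the 4-nitrophenyl member's) goes from -4.7 kcal/mol to -4.6 kcal/mol and so moves by 0.1 kcal/mol.

Across 368 counted pairs of 264 reactions in this class, 1.0 kcal/mol is the median size of a barrier's move and 0.2 kcal/mol that of a gap's; eight of ten gaps move by 0.5 kcal/mol or less; counted over the 296 pairs whose gap is called in the gas phase: the same order in the conductor-like model of toluene in 289, the other order in none, too close to call in 7; this pair is one of those counted.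

If a further pair of this class is in question, what the gap is in the gas phase serves as the estimate in the conductor-like model of toluene, and eight of ten stay within 0.5 kcal/mol of that; the barriers themselves move at least twice as far: 1.0 kcal/mol in the median against 0.2 kcal/mol; these numbers leave aside how near the continuum model comes to the truth.

The gap of this pair moves by 0.1 kcal/mol, which lies within the 0.5 kcal/mol that covers eight cases of ten; the trifluoroacetyl member has the lower barrier in the gas phase and in the conductor-like model of toluene alike: the order holds.

How often such an estimate holds was counted on some computed cases of the class; for further cases it may hold less often.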